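A: Start from `O[c:1]1[cH:7][n:5][nH][c:3]1O`. It is a ring of five atoms with two neighbouring nitrogens. C3 carries a hydroxyl group and sits between the nitrogen that bears hydrogen and C1. C1 carries the second hydroxyl group and is joined to C7, which bears only hydrogen and leads on to N5.

B: And the product?

A: It is `O[C:1]1=[CH:7][N:5]2N[C@:3]21O`. The bond C3-N5 forms across the ring. C3, N5 and the hydrogen-bearing nitrogen then make a ring of three atoms, while C1, C7, N5 and C3 make a ring of four. As drawn, no bond is cut, and C3 ends with four single bonds, its hydroxyl group still attached.

B: What would one say from the drawings alone?

A: The forecaster reasoned that the reactant would give up the delocalisation over its five ring atoms. It reasoned that the two small fused rings would make the product costly as well. The forecaster concluded that the product should lie high above the reactant, so the transition state should look like the product and come late. The forecaster expected a very high barrier, one that should exceed the energy of reaction. The forecaster thought that a single closing bond would leave no room for an intermediate, so the path should run in one stage.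

B: Then let us walk along the path. Which conventions apply?

A: For the energies, energies are given in electronic energy at B3LYP-D3(BJ)/def2-SVP in the gas phase, unless something else is named, and a barrier is counted from the minimum at the reactant end of the path. As for the bonding, the bond orders are of Wiberg's kind, in the IAO basis and the charges are IAO charges.

B: Where do C3 and N5 stand near the start of the stretch?

A: In the calculation, at 5% of the stretch of the path in which the bonds change the electronic energy at B3LYP-D3(BJ)/def2-SVP in the gas phase is 92.2 kcal/mol above the minimum at the reactant end of the path, with C3-N5 at 1.98 Å (bond order 0.21).

B: Look at the same pair of atoms further on, near the middle.

A: There, at 47% of that stretch the energy is 95.4 kcal/mol, with C3-N5 at 1.78 Å (bond order 0.58).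

B: Where between those points does the top lie?

A: On the location, the transition state comes at 31% of the stretch of the path in which the bonds change. The blind forecast that the transition state would be late does not hold: judged by how far the bond changes have come, the transition state is early.

B: How high is that top?

A: The path shows a barrier in electronic energy above the minimum at the reactant end of the path at B3LYP-D3(BJ)/def2-SVP in the gas phase that comes to 97.0 kcal/mol. Single points on the same geometries give a barrier in electronic energy above the minimum at the reactant end of the path at ωB97M-V/def2-TZVP//B3LYP-D3(BJ)/def2-SVP in the gas phase that comes to 92.4 kcal/mol.

B: And against the number put forward from the drawings?

A: Concerning the height, the blind forecast of 65.0 kcal/mol for the barrier in electronic energy above the minimum at the reactant end of the path at B3LYP-D3(BJ)/def2-SVP in the gas phase was 32.0 kcal/mol too low.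

B: What about the course of the path as a whole?

A: The blind forecast that the path would run in one stage holds: the path has a single stage.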